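What sits on the reacting atoms? In `Br[c:3]1[cH:2][cH:4][cH:7]o1` a five-membered ring holds one oxygen, and that oxygen is joined to both C3 and C7. C3 carries the bromine, while C7, C4 and C2 each carry a hydrogen. In `[CH2:9]=[CH:1]C(=O)NC` the alkene carbon C1 bears the N-methyl amide group, and C9 is a plain methylene end.

Which bonds must change? C3-C1 forms and C7-C9 forms, giving the bicyclic product `CNC(=O)[C@H:1]1[CH2:9][C@@H:7]2[CH:4]=[CH:2][C@@:3]1(Br)O2` with the oxygen as a bridge. C3-C2, C4-C7 and C1-C9 each drop to a single bond, and C2-C4 rises to a double bond. The reacting atoms make a ring of six atoms at the exo transition state, where the amide carbonyl group is s-cis to the reacting C1-C9 double bond.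

What would one expect from the structures alone? The forecaster reasoned that the ring gives up its cyclic stabilisation on addition, so that the climb should stay high and the energy released should be small. It reasoned that bonding at the bromine-bearing, substituted C3 would add to the cost. The forecaster judged the amide a moderate partner, so that the electronic pairing of the two molecules would help only moderately.

How high is the climb? A convention comes first: what follows is electronic energy at ωB97M-V/def2-TZVP on geometries from B3LYP-D3(BJ)/def2-SVP in the gas phase wherever nothing else is named, with each barrier counted from the separated molecules. The saddle point then stands at a barrier of 19.3 kcal/mol in electronic energy above the separated molecules at ωB97M-V/def2-TZVP//B3LYP-D3(BJ)/def2-SVP in the gas phase. On that height, the blind forecast of 22.0 kcal/mol for the barrier in electronic energy above the separated molecules at ωB97M-V/def2-TZVP//B3LYP-D3(BJ)/def2-SVP in the gas phase came out 2.7 kcal/mol too high. The product side lies at a reaction energy of -18.8 kcal/mol in electronic energy between the separate, relaxed molecules of the two sides at ωB97M-V/def2-TZVP//B3LYP-D3(BJ)/def2-SVP in the gas phase. The blind forecast of -8.0 kcal/mol for the reaction energy in electronic energy between the separate, relaxed molecules of the two sides at ωB97M-V/def2-TZVP//B3LYP-D3(BJ)/def2-SVP in the gas phase came out 10.8 kcal/mol too high.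

What does the kind of energy do to this number? With vibrations included, going from electronic energy to electronic energy with zero-point energy at B3LYP-D3(BJ)/def2-SVP in the gas phase raises the barrier, counted from the separated molecules, by 1.3 kcal/mol. Next, going from electronic energy to enthalpy at B3LYP-D3(BJ)/def2-SVP in the gas phase moves the barrier, counted from the separated molecules, by 0.6 kcal/mol, which counts as about the same. The free energy gives a barrier of 34.0 kcal/mol in free energy (harmonic, 1 atm) above the separated molecules at ωB97M-V/def2-TZVP//B3LYP-D3(BJ)/def2-SVP in the gas phase. Treating the low modes differently gives a barrier of 34.6 kcal/mol in free energy (low modes after Grimme, 1 atm) above the separated molecules at ωB97M-V/def2-TZVP//B3LYP-D3(BJ)/def2-SVP in the gas phase.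

Which standard state applies? For a dissolved species the standard state of a free energy is a fixed molar concentration in place of a fixed gas pressure. On that footing the saddle point shows a barrier of 32.1 kcal/mol in free energy (harmonic, 1 M) above the separated molecules at ωB97M-V/def2-TZVP//B3LYP-D3(BJ)/def2-SVP in the gas phase.

What do other levels give? Side by side, on the geometries optimised at B3LYP-D3(BJ)/def2-SVP, the saddle point's and those of the minima on both sides, the barrier in electronic energy above the separated molecules in the gas phase comes to 15.1 kcal/mol at B3LYP-D3(BJ)/def2-SVP, 24.7 kcal/mol at B3LYP/6-31G(d), 14.6 kcal/mol at B3LYP-D3(BJ)/6-31G(d), 19.0 kcal/mol at B3LYP-D3(BJ)/def2-TZVP and 19.3 kcal/mol at ωB97M-V/def2-TZVP. As for the basis set, in electronic energy in the gas phase, the change from B3LYP-D3(BJ)/def2-SVP to B3LYP-D3(BJ)/def2-TZVP//B3LYP-D3(BJ)/def2-SVP raises the barrier, counted from the separated molecules, by 3.9 kcal/mol.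

What does a surrounding medium do? For the one solvent, going from the gas phase to the SMD (solvation model based on density) continuum model of toluene at B3LYP-D3(BJ)/def2-SVP, in electronic energy, moves the barrier, counted from the separated molecules, by 0.2 kcal/mol, which counts as about the same. For the other, going from the gas phase to the SMD (solvation model based on density) continuum model of acetonitrile at B3LYP-D3(BJ)/def2-SVP, in electronic energy, moves the barrier, counted from the separated molecules, by 0.4 kcal/mol, which counts as about the same.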